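Reacting atoms and what sits on them, straight off the drawing: `Clc1ccc([N:4]=[N+:3]=[N-:2])cc1.C[C:7]([N+](=O)[O-])=[CH2:8]>>C[C@:7]1([N+](=O)[O-])[N:4](c2ccc(Cl)cc2)[N:3]=[N:2][CH2:8]1`. As drawn, from left to right, this step is a 1,3-dipolar cycloaddition of an azide to an alkene.

Azide partner, `[N-:2]=[N+:3]=[N:4]c1ccc(Cl)cc1`: a para-chlorophenyl ring hangs on N4, the inner end of the azide chain. N3 in the middle has the formal positive charge and a double bond on either side of it, and N2 at the outer end bears the formal negative charge. The chlorine stands on the benzene ring, para to N4. Alkene partner, `[CH2:8]=[C:7](C)[N+](=O)[O-]`: C7 is the substituted end of the double bond and bears a methyl group and a nitro group. C8, the other end, is a plain methylene with two hydrogens.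

The product, `C[C@@:7]1([N+](=O)[O-])[CH2:8][N:2]=[N:3][N:4]1c1ccc(Cl)cc1`, is a single molecule, a triazoline with a five-membered ring made of three nitrogens and two carbons. Two bonds form. N4-C7 forms, linking the aryl-bearing nitrogen to the nitro-bearing carbon. N2-C8 forms, linking the outer nitrogen to the methylene. N4-N3 drops to a single bond, and C7-C8 drops to a single bond. This orientation puts the aryl group and the nitro group on neighbouring ring atoms. The formal charges of the azide chain are gone from the product as drawn. C7 comes out as a stereocentre, drawn with one configuration.

Everything here is at B3LYP-D3(BJ)/def2-SVP in the gas phase, the geometries and harmonic frequencies too; for both reaction energies the reactant side's energy is taken off the product side's: a difference between the separate, relaxed molecules of the two sides; the class is one in which two molecules become one. A correction of +3.6 kcal/mol leads from this step's reaction energy of -26.6 kcal/mol in electronic energy to -23.0 kcal/mol with zero-point energy. The correction is a change in zero-point energy, the energy that every vibration keeps even at absolute zero: two molecules end as one, so free motion has turned into further vibrations, and the product side holds more zero-point energy. For the 22,029 computed steps of whatever class in which two molecules become one, the largest with 28 non-hydrogen atoms, the median of the corrections is +4.5 kcal/mol and four in five fall between +3.4 kcal/mol and +5.6 kcal/mol; for a step whose class is not counted, that gives: electronic reaction energy plus 4.5 kcal/mol, margin 1.1 kcal/mol. That count is mostly of cycloadditions, though, and a whole class of any kind can lie outside its margin. In this one class 636 steps are counted: median correction +4.0 kcal/mol, four fifths of them between +3.6 kcal/mol and +4.5 kcal/mol; this step lies at the lower end of that range. On a further step of the class the estimate of the reaction energy with zero-point energy is its electronic reaction energy plus 4.0 kcal/mol, give or take 0.5 kcal/mol (how far that range reaches from its median); such a margin covers the correction alone and says nothing of how accurate either reaction energy is. This step by the coarser rule: -22.1 kcal/mol, against -23.0 kcal/mol from the calculation, a gap of 0.9 kcal/mol, inside that rule's margin of 1.1 kcal/mol. Worked with the class's median, -26.6 kcal/mol plus 4.0 kcal/mol comes to -22.6 kcal/mol, 0.4 kcal/mol from the computed -23.0 kcal/mol, inside the class's margin of 0.5 kcal/mol; on this step the class's rule is the closer of the two.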